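`O=[C:3]1[O:6][C@H:7]2[CH:9]=[CH:5][C@:8]1(Cl)[C:10](c1cccs1)=[CH:2]2>>O=[C:3]=[O:6].Cl[c:8]1[cH:5][cH:9][cH:7][cH:2][c:10]1-c1cccs1`

`CO[C@:8]12[CH:5]=[CH:9][C@H:7]([O:6][C:3]1=O)[CH:2]=[C:10]2c1cccs1>>CO[c:8]1[cH:5][cH:9][cH:7][cH:2][c:10]1-c1cccs1.O=[C:3]=[O:6]`

Each of the two reactions drawn here, read from left to right, is a retro-Diels-Alder loss of carbon dioxide from the bicyclic adduct of a 2-pyrone and an alkyne.

The single change between the two structures is the group on C8: the chloro member carries a chlorine atom there, and the methoxy member carries a methoxy group, joined to C8 through its oxygen. The rest of the drawing is the same in both. Each reactant is a bicycle with two bridgehead carbons, C7 and C8, linked by three bridges of two atoms each. One bridge is the lactone unit, with O6 on C7 and the carbonyl carbon C3 on C8. The second is the alkene C5-C9, with C5 on C8 and C9 on C7. The third is the alkene C10-C2, with C10 on C8 and C2 on C7, and C10 bears a thiophene ring. In both reactions C8-C3 and C7-O6 break, and no new bond forms. The lactone bridge leaves as carbon dioxide, and O6-C3 rises to a double bond. The six carbons left behind, C8, C5, C9, C7, C2 and C10, make up a benzene ring, in which C8-C5, C8-C10, C9-C7 and C7-C2 gain double-bond character. The changed group sits directly on C8, a reacting atom at one end of the breaking bond C8-C3. The second product of the chloro member is a chlorobenzene, and that of the methoxy member is a methoxybenzene, each with the thiophene ring on the neighbouring carbon C10.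

The level B3LYP-D3(BJ)/def2-SVP and the gas phase apply to every barrier here; a gap is called only where it is larger than 1.0 kcal/mol; both kinds of energy are computed on one set of geometries, optimised at B3LYP-D3(BJ)/def2-SVP, with the harmonic frequencies from there; a barrier means, for both members, the height above the reactant at its lowest located minimum; for the free energies every molecule counts as an ideal gas at 1 atm and 298.15 K.

In electronic energy, the chloro member has a barrier of 13.2 kcal/mol and the methoxy member one of 11.9 kcal/mol: the methoxy member has the lower barrier, by 1.3 kcal/mol.

For the chloro member the barrier in free energy is 11.4 kcal/mol, for the methoxy member it is 9.4 kcal/mol: the methoxy member has the lower barrier, by 2.0 kcal/mol.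

Going from electronic energy to free energy, the barrier of the chloro member moves by -1.8 kcal/mol, that of the methoxy member by -2.5 kcal/mol; taken as the methoxy member's barrier less the chloro member's, the gap is -1.3 kcal/mol in electronic energy and -2.0 kcal/mol in free energy, a move of 0.7 kcal/mol.

Across 329 counted pairs of 247 reactions in this class, a barrier's move has a median size of 1.9 kcal/mol, a gap's move one of 0.2 kcal/mol, and eight of ten gaps move by no more than 0.4 kcal/mol; 129 of the pairs have a gap that is called in electronic energy: in free energy the order is kept in 103 of these, turned round in none and too close to call in 26; the class's count takes in this pair too.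

When a further pair of the class is taken up, carry the gap over from electronic energy to free energy unchanged and allow 0.4 kcal/mol, which covers eight cases of ten; a barrier by itself moves by 1.9 kcal/mol in the median, at least twice as far as a gap (0.2 kcal/mol); these numbers are on the change of the kind of energy alone, not on how true the harmonic treatment is.

With 0.7 kcal/mol, the move of this pair's gap lies beyond the allowance of 0.4 kcal/mol; and the order stands: the lower barrier is the methoxy member's in electronic energy and in free energy.

How often such an estimate holds was counted on some computed cases of the class; for further cases it may hold less often.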